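`COC/[N:2]=[C:1](\C)[O:3][C:9](C)=O>>COC[N:2]([C:1](C)=[O:3])[C:9](C)=O`

`COc1cccc(/[N:2]=[C:1](\C)[O:3][C:9](C)=O)c1>>COc1cccc([N:2]([C:1](C)=[O:3])[C:9](C)=O)c1`

Read from left to right, both reactions drawn here are of one class: each is a Mumm rearrangement.

One change separates the two drawings: the group on N2, which is methoxymethyl in the methoxymethyl member and 3-methoxyphenyl in the 3-methoxyphenyl member. Each reactant is an isoimide. N2 is double-bonded to C1, C1 carries a methyl group and O3, and O3 carries an acetyl group with C9 as its carbonyl carbon. Same bond changes in both members: the acetyl group shifts from O3 to N2, N2-C9 forms and O3-C9 breaks. C1-O3 rises to a double bond, and C1-N2 drops to a single bond.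

The varied group is bonded directly to N2, an atom that gains a bond. In the methoxymethyl member, N2 carries a methylene carbon, and that carbon carries an oxygen with a methyl group on it. In the 3-methoxyphenyl member, N2 carries a carbon of a six-membered benzene ring, and the methoxy group stands meta to that carbon, two ring bonds away from it. Neither group has a bond that forms or breaks in the drawing. Each product is an imide: N2 carries its varied group and two acetyl groups, with C1 and C9 as their carbonyl carbons.

No lower barrier is named where the two lie within 1.0 kcal/mol; the kind of energy and the medium stay the same throughout: electronic energy, in the gas phase; both members' barriers are counted from the reactant at its lowest located minimum; the energies at both levels rest on the geometries optimised at B3LYP-D3(BJ)/def2-SVP.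

At B3LYP-D3(BJ)/def2-SVP the barrier is 16.4 kcal/mol for the methoxymethyl member and 17.7 kcal/mol for the 3-methoxyphenyl member, a gap of 1.3 kcal/mol with the methoxymethyl member as the lower.

For the methoxymethyl member the barrier at ωB97M-V/def2-TZVP is 18.2 kcal/mol, for the 3-methoxyphenyl member it is 20.6 kcal/mol; between the two lies a gap of 2.4 kcal/mol, the methoxymethyl member being the lower.

Going from B3LYP-D3(BJ)/def2-SVP to ωB97M-V/def2-TZVP, the barrier of the methoxymethyl member moves by +1.8 kcal/mol, that of the 3-methoxyphenyl member by +2.9 kcal/mol; the gap, the 3-methoxyphenyl member's barrier less the methoxymethyl member's, goes from +1.3 kcal/mol to +2.4 kcal/mol: a move of 1.1 kcal/mol.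

Taking the counted pairs of the class together, 136 pairs of 109 reactions, a barrier's move has a median size of 1.9 kcal/mol, a gap's move one of 0.5 kcal/mol, and eight of ten gaps move by no more than 0.9 kcal/mol; the order that is called at B3LYP-D3(BJ)/def2-SVP, in 70 pairs, stands at ωB97M-V/def2-TZVP in 63, is turned round in none and is too close to call in 7; this pair is among those counted.

As for a further pair of this class, the gap at B3LYP-D3(BJ)/def2-SVP stands for the gap at ωB97M-V/def2-TZVP, give or take 0.9 kcal/mol in eight cases of ten; a single barrier is another matter: its median move, 1.9 kcal/mol, is at least twice the gap's, 0.5 kcal/mol; the 0.9 kcal/mol comes from the spread of the gaps' moves and holds nothing of the error of either level.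

This pair's own move of the gap, 1.1 kcal/mol, lies beyond the 0.9 kcal/mol of eight in ten; and the order stands: the lower barrier is the methoxymethyl member's at B3LYP-D3(BJ)/def2-SVP and at ωB97M-V/def2-TZVP.

How often such an estimate holds was counted on some computed cases of the class; for further cases it may hold less often.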